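The question is which bonds change in the step `CC(=O)[CH:7]=[N+:1]=[N-:4].COC(C[C:5]#[CH:6])OC>>COC(C[C:5]1=[CH:6][N:4]=[N:1][C@@H:7]1C(C)=O)OC`, how far they have come at the transition state, and how high the barrier is.

C7, the carbon of the diazo group, bears an acetyl group and one hydrogen. C5, the internal carbon of the triple bond, bears a methylene group that leads on to a carbon with two methoxy groups, and C6 is the terminal carbon with its hydrogen. Partner A is `CC(=O)[CH:7]=[N+:1]=[N-:4]`, which bears N1, N4 and C7, and partner B is `[CH:6]#[C:5]CC(OC)OC`, which bears C5 and C6. As drawn, from left to right, this step is a 1,3-dipolar cycloaddition of a diazo compound to an alkyne.

Two bonds form, C7-C5 and N4-C6, and these close a five-membered ring. C7-N1 drops to a single bond, and the triple bond C5-C6 becomes a double bond.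

The forecaster reasoned that the acetyl group would pull electron density from C7. It thought that partner A would act as the electron acceptor toward the plain triple bond, and that this pairing would decide the height of the barrier. The forecaster reasoned that N4 would be the weaker bond former, and that the carbon-carbon interaction would dominate the overlap at the substituted end. C7-C5 should be further along than N4-C6 at the transition state. The forecaster expected N4-C6 to be the longer of the two forming bonds there.

How long are the forming bonds at the saddle point? The optimised structure has C7-C5 at 2.26 Å and N4-C6 at 2.19 Å at the transition state. The forecast of 2.28 Å for C7-C5 was 0.02 Å too long, which counts as a hit. For the second distance, the forecast of 2.42 Å for N4-C6 was 0.23 Å too long. The product end of the path has C7-C5 at 1.50 Å at the product end of the path and N4-C6 at 1.42 Å.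

How far has each bond come? The bond orders are of Wiberg's kind, in the IAO basis and the charges are IAO charges, at B3LYP-D3(BJ)/def2-SVP. The bond order of C7-C5 at the transition state, 0.30, and that of N4-C6, 0.32, are about the same. In terms of progress, C7-C5 has made 30% of its change in bond order at the transition state, and N4-C6 has made 28% of its change in bond order. Turning to the balance between them, the blind forecast that C7-C5 would be further along than N4-C6 at the transition state does not hold: C7-C5 and N4-C6 are about equally far along at the transition state. Among the bonds of the starting molecules, the same structure has C7-N1 with a bond order of 1.25 at the transition state, C5-C6 with a bond order of 2.51 and N1-N4 with a bond order of 2.27.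

Do both forming bonds take part in the motion across the saddle point? The calculation finds a single imaginary frequency of 492i cm-1. C7-C5 makes up 57% of the stretching of the two forming bonds in the imaginary mode, and N4-C6 makes up 43% of the stretching of the two forming bonds in the imaginary mode. On its place along the path, the transition state is early, and the path has a single stage.

How high is the barrier, and where does the step end? For these energies, what follows is electronic energy at ωB97M-V/def2-TZVP on geometries from B3LYP-D3(BJ)/def2-SVP in the gas phase, with each barrier counted from the separated molecules, wherever nothing else is named. The climb comes out as a 17.1 kcal/mol barrier in electronic energy above the separated molecules at ωB97M-V/def2-TZVP//B3LYP-D3(BJ)/def2-SVP in the gas phase. The blind forecast of 18.5 kcal/mol for the barrier in electronic energy above the separated molecules at ωB97M-V/def2-TZVP//B3LYP-D3(BJ)/def2-SVP in the gas phase was 1.4 kcal/mol too high, which counts as a hit. The step ends with a -50.8 kcal/mol reaction energy in electronic energy between the separate, relaxed molecules of the two sides at ωB97M-V/def2-TZVP//B3LYP-D3(BJ)/def2-SVP in the gas phase.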